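What can I read off the two sides of this step, atom by atom, and what does it come to?

Start with the groups at the reacting atoms, as the drawing has them: `C/[N:5]=[N+:6](\C)[N-:9]C(=O)C(F)(F)F.C[Se][CH:1]=[CH2:3]>>C[Se][C@H:1]1[N:5](C)[N:6](C)[N:9](C(=O)C(F)(F)F)[CH2:3]1`.

The step drawn here, read from left to right, is a 1,3-dipolar cycloaddition of an azimine to an alkene.

On the left stand two molecules. The azimine is an open chain of three nitrogens, N5, N6 and N9. N5 carries a methyl group and is joined to N6 by a double bond. N6, the middle nitrogen, carries the second methyl group and the formal positive charge. N9 carries the formal negative charge and a trifluoroacetyl group, attached through its carbonyl carbon. In the alkene, a double bond joins C1 and C3. C1 holds one hydrogen and the methylseleno group, attached through selenium, and C3 is a methylene end with two hydrogens.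

On the right stands one molecule, a saturated ring of five atoms that runs C1, N5, N6, N9, C3 and back to C1. Two bonds form: N5-C1 closes one side of the ring, and N9-C3 closes the other. N5-N6 drops to a single bond, and C1-C3 drops to a single bond. The formal charges on N6 and N9 are gone on this side, where all three nitrogens are neutral. C1 is a stereocentre in the product, with the configuration that the drawing gives it.

Geometries, harmonic frequencies and energies are all computed at B3LYP-D3(BJ)/def2-SVP in the gas phase; for both reaction energies the reactant side's energy is taken off the product side's: a difference between the separate, relaxed molecules of the two sides; throughout this class two molecules become one.

For this step the calculation gives a reaction energy of -42.9 kcal/mol in electronic energy and of -38.7 kcal/mol with zero-point energy: its correction is +4.2 kcal/mol.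

The correction is a change in zero-point energy, the energy that every vibration keeps even at absolute zero: one molecule made from two has more vibrations than the two had together.

Over all 22,029 computed steps in which two molecules become one, whatever their class, none larger than 28 non-hydrogen atoms, around a median of +4.5 kcal/mol, four in five of the corrections lie from +3.4 kcal/mol to +5.6 kcal/mol; for a similar step of a class not counted here: add 4.5 kcal/mol to its electronic reaction energy; margin 1.1 kcal/mol. That margin comes from the classes counted, most of them cycloadditions, and holds less often outside them.

Set apart as this class, 232 counted steps show a median correction of +4.6 kcal/mol, with +4.2 kcal/mol to +5.1 kcal/mol for four in five; the step told here stands at the lower end of that range.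

On a further step of the class the estimate of the reaction energy with zero-point energy is its electronic reaction energy plus 4.6 kcal/mol, give or take 0.5 kcal/mol (how far that range reaches from its median); a margin here is on the correction alone, not on the reaction energy's own accuracy.

For this step the count of molecules alone leads to -38.4 kcal/mol, the calculation to -38.7 kcal/mol: a gap of 0.3 kcal/mol, inside the count's margin of 1.1 kcal/mol.

With the class's median instead, -42.9 kcal/mol plus 4.6 kcal/mol makes -38.3 kcal/mol, 0.4 kcal/mol away from the computed -38.7 kcal/mol, inside the class's margin of 0.5 kcal/mol; here the coarser rule comes nearer.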